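I start with the bonds in `c1cc([C:7]2([C:3](=[O:9])[N-:1][Br:5])CCC2)ccn1>>c1cc([C:7]2([N:1]=[C:3]=[O:9])CCC2)ccn1.[Br-:5]`: C7-N1 forms, C7-C3 breaks and N1-Br5 breaks. The reactant holds a four-membered carbon ring and a pyridine ring. C7 is a member of the carbon ring and bears the pyridine ring. C3 is the carbonyl carbon. N1 bears Br5 and the formal negative charge. So C7 moves from C3 to N1, and Br5 leaves as bromide. C3-N1 rises to a double bond. On the right stands a neutral molecule with a chain of nitrogen, carbon and oxygen on C7, beside a free bromide ion. The step drawn here, read from left to right, is a Hofmann rearrangement of an N-haloamide anion to an isocyanate and a halide ion.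

I can quote several numbers for one saddle point. Which number do I mean by the barrier? How does it shift from one kind of energy to the next? What do other levels give on the same geometries? Where does the step end?

I settle the terms now: here the level is ωB97M-V/def2-TZVP//B3LYP-D3(BJ)/ma-def2-SVP (with p functions on hydrogen) in a conductor-like polarizable continuum model of water, energies are told in electronic energy and a barrier is measured from the reactant at its lowest located minimum, save where something else is named; the geometries were optimised in that medium too. I begin with the bare electronic energy, and the calculation gives a barrier of 20.0 kcal/mol at ωB97M-V/def2-TZVP//B3LYP-D3(BJ)/ma-def2-SVP (with p functions on hydrogen) in a conductor-like polarizable continuum model of water, in electronic energy, above the reactant at its lowest located minimum. Next I take zero-point energy, and the saddle point stands at a barrier of 18.4 kcal/mol at ωB97M-V/def2-TZVP//B3LYP-D3(BJ)/ma-def2-SVP (with p functions on hydrogen) in a conductor-like polarizable continuum model of water, in electronic energy with zero-point energy, above the reactant at its lowest located minimum. The enthalpy of activation is the heat content of the saddle point minus that of the reactant, with thermal motion included, at constant pressure. For this step I write down a barrier of 18.7 kcal/mol at ωB97M-V/def2-TZVP//B3LYP-D3(BJ)/ma-def2-SVP (with p functions on hydrogen) in a conductor-like polarizable continuum model of water, in enthalpy, above the reactant at its lowest located minimum. Free energy is next, with a barrier of 17.8 kcal/mol at ωB97M-V/def2-TZVP//B3LYP-D3(BJ)/ma-def2-SVP (with p functions on hydrogen) in a conductor-like polarizable continuum model of water, in free energy (harmonic, 1 atm), above the reactant at its lowest located minimum. Now I treat the low modes, and I have a barrier of 17.9 kcal/mol at ωB97M-V/def2-TZVP//B3LYP-D3(BJ)/ma-def2-SVP (with p functions on hydrogen) in a conductor-like polarizable continuum model of water, in free energy (low modes after Grimme, 1 atm), above the reactant at its lowest located minimum. The standard state is my last switch. With it I have a barrier of 17.8 kcal/mol at ωB97M-V/def2-TZVP//B3LYP-D3(BJ)/ma-def2-SVP (with p functions on hydrogen) in a conductor-like polarizable continuum model of water, in free energy (harmonic, 1 M), above the reactant at its lowest located minimum. The low-mode version comes to a barrier of 17.9 kcal/mol at ωB97M-V/def2-TZVP//B3LYP-D3(BJ)/ma-def2-SVP (with p functions on hydrogen) in a conductor-like polarizable continuum model of water, in free energy (low modes after Grimme, 1 M), above the reactant at its lowest located minimum. I also check the thermal correction on the level of the geometries. Going from electronic energy to free energy (harmonic, 1 M) at B3LYP-D3(BJ)/ma-def2-SVP (with p functions on hydrogen) in a conductor-like polarizable continuum model of water lowers the barrier, counted from the reactant at its lowest located minimum, by 2.2 kcal/mol.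

Now I hold the geometries fixed and vary the method. One set of structures, the saddle point and the minima on both sides as optimised at B3LYP-D3(BJ)/ma-def2-SVP (with p functions on hydrogen), gives a barrier in electronic energy above the reactant at its lowest located minimum in a conductor-like polarizable continuum model of water of 14.8 kcal/mol at B3LYP-D3(BJ)/ma-def2-SVP (with p functions on hydrogen), 13.4 kcal/mol at B3LYP-D3(BJ)/def2-TZVP, 17.3 kcal/mol at PBE0-D3(BJ)/def2-TZVP and 20.0 kcal/mol at ωB97M-V/def2-TZVP.

Where does the step lead? The path has a reaction energy of -42.8 kcal/mol at B3LYP-D3(BJ)/ma-def2-SVP (with p functions on hydrogen) in a conductor-like polarizable continuum model of water, in electronic energy, between the minima at the two ends of the path. It also has a reaction energy of -40.1 kcal/mol at ωB97M-V/def2-TZVP//B3LYP-D3(BJ)/ma-def2-SVP (with p functions on hydrogen) in a conductor-like polarizable continuum model of water, in electronic energy, between the minima at the two ends of the path.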